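`Fc1ccccc1/[N:4]=[CH:2]/[O:8][c:1]1ccccc1>>Fc1ccccc1[N:4]([CH:2]=[O:8])[c:1]1ccccc1`

`COC/[N:4]=[CH:2]/[O:8][c:1]1ccccc1>>COC[N:4]([CH:2]=[O:8])[c:1]1ccccc1`

The two reactions shown share their class: either one, taken from left to right as drawn, is a Chapman rearrangement.

The 2-fluorophenyl member and the methoxymethyl member have the same reacting core: a phenyl ring attached through its ring carbon C1, oxygen O8, carbon C2 with its one hydrogen, and nitrogen N4. On the left-hand side of each reaction these atoms form a chain: the ring carbon C1 is bonded to O8, O8 to C2, and C2 to N4 through a double bond. The right-hand side of each is a formamide, with C2 as the carbonyl carbon and O8 as its oxygen, and with the phenyl ring on N4.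

For both reactions the bond changes are the same. C1-N4 is the new bond on the right-hand side, and C1-O8 is lost. O8-C2 rises to a double bond. C2-N4 drops to a single bond.

The one group changed from member to member is the group on N4. In the 2-fluorophenyl member it is a benzene ring attached through a ring carbon, with fluorine on the neighbouring ring carbon. In the methoxymethyl member it is a methylene carbon bearing a methoxy group. On each side of each reaction this group sits directly on N4, an atom whose bonds change. The fluorine stands three bonds from N4, and the methoxy oxygen stands two bonds from N4.

Two reaction energies within 1.0 kcal/mol of each other are too close to call; otherwise the more negative one is named as the lower; the structures of reactants and products were optimised once, at B3LYP-D3(BJ)/def2-SVP, and both levels use them; the four reaction energies are electronic energies, computed for the gas phase; both reaction energies are defined alike: the difference between the reactant and the product, each at its lowest located minimum, with the left-hand side subtracted.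

At B3LYP-D3(BJ)/def2-SVP the 2-fluorophenyl member shows a reaction energy of -17.3 kcal/mol, the methoxymethyl member one of -21.9 kcal/mol: the methoxymethyl member is lower in reaction energy by 4.6 kcal/mol.

For the reaction energy at ωB97M-V/def2-TZVP the calculation returns -16.6 kcal/mol for the 2-fluorophenyl member and -20.7 kcal/mol for the methoxymethyl member; the two differ by 4.1 kcal/mol, with the methoxymethyl member the lower.

Subtracting the 2-fluorophenyl member's reaction energy from the methoxymethyl member's gives the energy of a formal exchange: the methoxymethyl member's reaction forwards, the 2-fluorophenyl member's backwards.

The 2-fluorophenyl member's reaction energy shifts by +0.7 kcal/mol between B3LYP-D3(BJ)/def2-SVP and ωB97M-V/def2-TZVP; the methoxymethyl member's shifts by +1.2 kcal/mol; that takes the difference from -4.6 kcal/mol to -4.1 kcal/mol: a change of 0.5 kcal/mol.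

For this class the count runs over 178 pairs, which draw on 132 reactions: signs aside, the median is 1.3 kcal/mol for a reaction energy's shift and 0.5 kcal/mol for a difference's change, and 0.9 kcal/mol bounds the change in eight pairs out of ten; a lower member is named at B3LYP-D3(BJ)/def2-SVP in 67 pairs; at ωB97M-V/def2-TZVP that member stays lower in 48, gives way in none, and the call is too close in 19; this pair was itself counted.

Given a further pair from this class, carry the difference at B3LYP-D3(BJ)/def2-SVP over unchanged; eight times out of ten the difference at ωB97M-V/def2-TZVP lies within 0.9 kcal/mol of that; of the 67 ranked pairs the ranking survives in 48; for a single reaction energy the median shift is 1.3 kcal/mol, two times the difference's 0.5 kcal/mol or more; what is measured is the change of level, not the error of either level.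

Held against that rule, this pair's difference changes by 0.5 kcal/mol, within the rule's 0.9 kcal/mol; at B3LYP-D3(BJ)/def2-SVP as at ωB97M-V/def2-TZVP, the lower reaction energy belongs to the methoxymethyl member.

How often such an estimate holds was counted on some computed cases of the class; for further cases it may hold less often.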